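The forecaster thought at once of a forced rearrangement, one in which a small ring would close while a carbon fragment would hop from nitrogen to carbon. Before you hear the rest of that reasoning, look at the structures yourself. The reactant is `[H]/N=[CH:1]\[NH:5]C[C:4](C)=[CH2:2]`, the product `[H]/N=[CH:1]\[CH2:2][C@@:4]1(C)C[NH:5]1`. In the reactant C1 is bonded to N5, and C4 carries a methyl group and a double bond to C2. In the product a three-membered ring holds N5 and C4, and C1 sits on C2. Which bonds change? C1-C2 forms, N5-C4 forms, N5-C1 breaks, and C4-C2 drops to a single bond. The reacting atoms make a ring of four at the saddle point.

Now the rest of the forecast. The forecaster reasoned that breaking the link between C1 and N5 would cost the reactant the conjugation between its two nitrogens. It reasoned that the product would gain nothing in return, since its ring nitrogen would stand unconjugated in a small ring. The forecaster judged the help from the methyl group and from the nitrogen lone pair to be slight. From this the forecaster concluded that the barrier would be very high and that the transition state would be late. It expected the ring closure to be the more advanced of the two new bonds, and it expected the new carbon-carbon contact to be the longer one.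

What does the saddle point look like? The calculation gives lengths of 1.73 Å for C1-C2 and 1.80 Å for N5-C4 and 1.61 Å for N5-C1 at the transition state. Lengths are one measure; bond orders are another, and you need a convention for them: by bond order is meant the Wiberg bond order in the IAO basis, by charge the IAO charge, at B3LYP-D3(BJ)/def2-SVP on the data set's geometries. With that in hand, the calculation finds C1-C2 with a bond order of 0.71 at the transition state, N5-C4 with a bond order of 0.54 and N5-C1 with a bond order of 0.72. The former double bond appears as C4-C2 with a bond order of 1.13. How far has each bond come? On the new carbon-carbon bond: C1-C2 stands at 70% of its change in bond order. On the ring-closing bond and the breaking bond: N5-C4 stands at 55% of its change in bond order, and N5-C1 stands at 39% of its change in bond order. The forecast that the ring closure would be the more advanced new bond, and the carbon-carbon contact the longer one, does not hold. On the average: the three forming and breaking bonds have made 55% of their change in bond order on average.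

And how high is the saddle point? A convention comes before any energy: unless something else is named, an energy here is an electronic energy at B3LYP-D3/TZVP in the gas phase, and a barrier is counted from the reactant as the data set optimised it on its own. The energies are the RGD1 data set's own, at B3LYP-D3/TZVP; the set assigned the saddle point to this reaction with a trained classifier and reports no path followed from it at a DFT level; bond orders and charges are ours, at B3LYP-D3(BJ)/def2-SVP on the data set's geometries. The calculation gives a barrier of 80.1 kcal/mol in electronic energy at B3LYP-D3/TZVP in the gas phase (above the reactant as the data set optimised it on its own). Between the two sides it gives a 19.1 kcal/mol reaction energy in electronic energy at B3LYP-D3/TZVP in the gas phase (between the molecules of the two sides, each as the data set optimised it on its own). For the way back it gives a 61.1 kcal/mol reverse barrier in electronic energy at B3LYP-D3/TZVP in the gas phase (above the product as the data set optimised it on its own).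

Now you can go through the forecast item by item. On the barrier: the blind forecast of 62.0 kcal/mol for the barrier in electronic energy at B3LYP-D3/TZVP in the gas phase (above the reactant as the data set optimised it on its own) was 18.1 kcal/mol too low. On the position of the transition state: the blind forecast that the transition state would be late does not hold: the transition state is central. On the carbon-carbon distance: the blind forecast of 2.20 Å for C1-C2 at the transition state was 0.47 Å too long. On the nitrogen-carbon distance of the closing ring: the forecast of 1.95 Å for N5-C4 was 0.15 Å too long, which counts as a hit.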